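How high is the barrier when the pyridone relays two protons on this adduct, and where do those protons sit at the transition state?

Let us begin with what the forecaster could see, and what it could not. It was given the structures, the bonds that change and the question, and it saw no number of the calculation. The reaction in front of it was this: `c1(c(cccc1)-c1ccc(Cn2c([C@@:9](OCC(F)(F)F)([O-:7])[NH2+:3]CCC)cnc2CCCC)cc1)-n1nnnc1.c1[nH:4][c:11](ccc1)=[O:10]>>c1nnnn1-c1c(-c2ccc(cc2)Cn2c([C@:9]([OH:7])(OCC(F)(F)F)[NH:3]CCC)cnc2CCCC)cccc1.[n:4]1cccc[c:11]1[OH:10]`.

Read the left side with me. In the substrate, C9 carries O7 with a negative formal charge and N3 with a positive one. N3 also bears H3 and a propyl group. In the pyridone, a six-membered ring, H4 sits on N4, and O10 is double-bonded to C11. Now read the right side. O7 bears the former H4, O10 bears the former H3, and both N3 and N4 are neutral. Two bonds form, O7-H4 and H3-O10, and two break, N3-H3 and N4-H4.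

The drawing shows a proton relay via 2-pyridone that turns a zwitterionic tetrahedral adduct into the neutral form.

The forecaster reasoned that a charge-separated tetrahedral centre should be very unstable in the gas phase. It reasoned that neutralising those charges should be strongly downhill. It expected the transition state to come early and to sit very close to the reactants. It also expected the zero-point loss of the stretching modes at the transition state to erode the barrier.

For the lengths, the forecaster judged O7 to be the strongest base present. The forecaster reasoned that O7 would pull H4 first. It thought that the negative charge developing on the pyridone would then make O10 basic enough to take H3. At the transition state H4 should be close to a shared proton, on the oxygen side. H3 should be mainly bound to N3 there.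

Now to the calculation.

The source of both energies and geometries is OrbMol v2 (a neural network potential).

From here on, barriers start from the path's first minimum, as gas-phase free energy (298 K, 1 atm, low modes treated after Grimme); at the reactant end the molecules lie together as a single complex.

For this relay, the computation returns a barrier that comes to 1.4 kcal/mol. The blind guess of 3.0 kcal/mol for the barrier came out 1.6 kcal/mol too high. The step also carries a -2.9 kcal/mol reaction energy between the path's two minima, with the products still together as one complex. Just one starting conformer and arrangement of the partners was followed.

Let us set the structures side by side, beginning with the reactant. There the computed structure has N3-H3 of length 1.05 Å at the reactant end of the path and N4-H4 at 1.05 Å in the path's first minimum.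

Next, the saddle point and the two bonds that break. N4-H4 at the saddle point, 1.35 Å, is longer than N3-H3, 1.14 Å.

Bond orders give a second view of the same structure. GFN2-xTB supplied the Wiberg bond orders. The two bonds just named appear as N3-H3 with a bond order of 0.62 at the saddle point and N4-H4 with a bond order of 0.36. The other two bonds to hydrogen appear as O7-H4 with a bond order of 0.51 and H3-O10 with a bond order of 0.26. Two carbon-oxygen bonds appear as C9-O7 with a bond order of 1.11 and O10-C11 with a bond order of 1.36.

Look across to the product, where the computed structure has an O7-H4 distance of 0.99 Å at the end of the path and H3-O10 at 1.00 Å at the product end of the path.

Two lengths remain to be placed at the saddle point. Around O7, the computed structure has O7-H4 measuring 1.15 Å in the transition state. The forecast of 1.15 Å for O7-H4 was right to the printed digit. On the pyridone side lies H3-O10 at 1.39 Å at the transition state. The guess of 1.40 Å for H3-O10 was 0.01 Å too long. The potential was fitted to ωB97M-V in def2-TZVPD. A correction fitted to DFT on like steps lowered the energy of the saddle point by three tenths of a kcal/mol.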